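`c1cncc([C:4]([S:8][CH2:5][CH:1]=[CH2:2])=[CH2:9])c1>>c1cncc([C:4](=[S:8])[CH2:9][CH2:2][CH:1]=[CH2:5])c1`

`CC(C)(C)[C:4]([S:8][CH2:5][CH:1]=[CH2:2])=[CH2:9]>>CC(C)(C)[C:4](=[S:8])[CH2:9][CH2:2][CH:1]=[CH2:5]`

The pair shown is made of two reactions of a single class: from left to right as drawn, a Claisen-type [3,3]-sigmatropic rearrangement of an allyl vinyl or allyl aryl ether, sulfide or amine each time.

One swap separates the two structures: the 3-pyridyl member has a 3-pyridyl group on C4, and the tert-butyl member has a tert-butyl group there. On the left-hand side of each reaction stands a sulfide, with S8 linking C4 to C5. C4 carries a methylene end, C9, through a double bond, and C5 starts an allyl chain running to C1 and C2, with its double bond between C1 and C2. On the right-hand side stands an open chain: S8 is bound to C4 alone, by a double bond; C4 is joined to C9, C9 to C2 and C2 to C1, and C1 carries a double bond to C5.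

For both members, then: C9-C2 forms and S8-C5 breaks. C4-S8 rises to a double bond, and so does C5-C1. C9-C4 drops to a single bond, and so does C1-C2.

The changed group sits on C4 on both sides, directly on an atom whose bonds change, with S8 and C9 one atom further off.

Lower means further towards the negative; at 1.0 kcal/mol or less apart, two reaction energies are too close to call; reactants and products keep their gas-phase structures, and the solvent model is applied to these in a single-point calculation; the four reaction energies are electronic energies, computed at B3LYP-D3(BJ)/def2-SVP; one definition serves both members: right-hand side less left-hand side, taken between the reactant and the product, each at its lowest located minimum.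

For the reaction energy in the gas phase the calculation returns -4.9 kcal/mol for the 3-pyridyl member and -6.1 kcal/mol for the tert-butyl member; the difference comes to 1.2 kcal/mol, and the lower value belongs to the tert-butyl member.

The reaction energies in a conductor-like polarizable continuum model of acetonitrile are -5.4 kcal/mol (the 3-pyridyl member) and -6.3 kcal/mol (the tert-butyl member), 0.9 kcal/mol from each other: no lower member is named.

The difference, the tert-butyl member's reaction energy less the 3-pyridyl member's, is itself a reaction energy: that of a formal exchange, the tert-butyl member's reaction run forwards and the 3-pyridyl member's run backwards.

As the medium changes, the 3-pyridyl member's reaction energy shifts by -0.5 kcal/mol, the tert-butyl member's by -0.2 kcal/mol: the difference goes from -1.2 kcal/mol to -0.9 kcal/mol, a change of 0.3 kcal/mol.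

The count for this class covers 1,477 pairs built from 1,515 reactions: signs aside, the median is 1.1 kcal/mol for a reaction energy's shift and 0.5 kcal/mol for a difference's change, and 1.1 kcal/mol bounds the change in eight pairs out of ten; of 1,083 pairs with a lower member in the gas phase, that member is still the lower in the conductor-like model of acetonitrile in 952, the other one in none, and the call is too close in 131; this pair is part of that count.

In the case of one more pair from this class, the difference in the conductor-like model of acetonitrile can be put equal to the one in the gas phase, a rule that is off by 1.1 kcal/mol or less eight times out of ten; the ranking is kept in 952 of 1,083 ranked pairs; single reaction energies are shifted at least twice as much, 1.1 kcal/mol against 0.5 kcal/mol in the median; agreement between the two settings is counted; the accuracy of the continuum model is a separate matter.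

For this pair the rule is off by 0.3 kcal/mol, a miss within the 1.1 kcal/mol that covers eight pairs in ten; the ranking that can be given in the gas phase, with the tert-butyl member lower, is too close to call in the conductor-like model of acetonitrile.

How often such an estimate holds was counted on some computed cases of the class; for further cases it may hold less often.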